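Question: for the step `N#Cc1ccc([N:7]=[N+:3]=[N-:2])cc1.c1csc([C:9]#[CH:6])c1>>N#Cc1ccc(-[n:7]2[n:3][n:2][cH:6][c:9]2-c2cccs2)cc1`, how high is the barrier at each of six levels of theory, when the saddle point and the minima on both sides were optimised at one of them?

Two bonds have to be made, N7-C9 and N2-C6, and none is drawn as broken. N7 is the azide nitrogen attached to the benzene ring, and that ring carries the cyano group at the opposite position. C9 is the alkyne carbon that carries the thiophene ring. N2 is the outer end of the azide, and C6 is the alkyne carbon with the hydrogen. N3-N2 and C9-C6 stay in place as bonds of the new ring. The product holds a new five-membered ring of three nitrogen and two carbon atoms, and it keeps the thiophene ring and the benzene ring with its cyano group.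

As drawn, from left to right, this step is a 1,3-dipolar cycloaddition of an azide to an alkyne.

Now to the calculation. The saddle point and the minima on both sides were optimised at B3LYP-D3(BJ)/def2-SVP, and every other level in this answer is a single point on those structures. How high is the barrier at the level of the optimisation, and what reaction energy belongs to it? How far does each single point shift that barrier, and in which direction?

The level is B3LYP-D3(BJ)/def2-SVP in the gas phase, the energies are given in electronic energy and a barrier is counted from the separated molecules, unless something else is named. The calculation gives an 11.1 kcal/mol barrier above the separated molecules, in electronic energy at B3LYP-D3(BJ)/def2-SVP in the gas phase. The step as a whole comes with a reaction energy of -68.5 kcal/mol between the separate, relaxed molecules of the two sides, in electronic energy at B3LYP-D3(BJ)/def2-SVP in the gas phase.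

What happens when the basis set alone changes? The next level is B3LYP-D3(BJ)/6-31G(d), and the single point there delivers a 9.2 kcal/mol barrier above the separated molecules, in electronic energy at B3LYP-D3(BJ)/6-31G(d)//B3LYP-D3(BJ)/def2-SVP in the gas phase. For the two sides of the step it yields a reaction energy of -70.6 kcal/mol between the separate, relaxed molecules of the two sides, in electronic energy at B3LYP-D3(BJ)/6-31G(d)//B3LYP-D3(BJ)/def2-SVP in the gas phase. In electronic energy in the gas phase, the change from B3LYP-D3(BJ)/def2-SVP to B3LYP-D3(BJ)/6-31G(d)//B3LYP-D3(BJ)/def2-SVP lowers the barrier, counted from the separated molecules, by 1.9 kcal/mol.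

The series continues with PBE0-D3(BJ)/def2-SVP, which brings a new name and the basis set of the optimisation, and this single point yields an 11.4 kcal/mol barrier above the separated molecules, in electronic energy at PBE0-D3(BJ)/def2-SVP//B3LYP-D3(BJ)/def2-SVP in the gas phase. The two sides of the step stand at a reaction energy of -77.5 kcal/mol between the separate, relaxed molecules of the two sides, in electronic energy at PBE0-D3(BJ)/def2-SVP//B3LYP-D3(BJ)/def2-SVP in the gas phase. In electronic energy in the gas phase, the change from B3LYP-D3(BJ)/def2-SVP to PBE0-D3(BJ)/def2-SVP//B3LYP-D3(BJ)/def2-SVP moves the barrier, counted from the separated molecules, by 0.3 kcal/mol: the two values count as about the same.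

With a change of basis set, the name stays and the level becomes PBE0-D3(BJ)/def2-TZVP, where the saddle point gives a 14.4 kcal/mol barrier above the separated molecules, in electronic energy at PBE0-D3(BJ)/def2-TZVP//B3LYP-D3(BJ)/def2-SVP in the gas phase. The minima on both sides give a reaction energy of -71.6 kcal/mol between the separate, relaxed molecules of the two sides, in electronic energy at PBE0-D3(BJ)/def2-TZVP//B3LYP-D3(BJ)/def2-SVP in the gas phase. In electronic energy in the gas phase, the change from B3LYP-D3(BJ)/def2-SVP to PBE0-D3(BJ)/def2-TZVP//B3LYP-D3(BJ)/def2-SVP raises the barrier, counted from the separated molecules, by 3.3 kcal/mol.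

The last name in the series appears in ωB97X-D/def2-SVP, and its single point comes to a 16.2 kcal/mol barrier above the separated molecules, in electronic energy at ωB97X-D/def2-SVP//B3LYP-D3(BJ)/def2-SVP in the gas phase. For the whole step there is a reaction energy of -75.2 kcal/mol between the separate, relaxed molecules of the two sides, in electronic energy at ωB97X-D/def2-SVP//B3LYP-D3(BJ)/def2-SVP in the gas phase. In electronic energy in the gas phase, the change from B3LYP-D3(BJ)/def2-SVP to ωB97X-D/def2-SVP//B3LYP-D3(BJ)/def2-SVP raises the barrier, counted from the separated molecules, by 5.1 kcal/mol.

The final change of basis set leads to ωB97X-D/def2-TZVP, where the saddle point gives a 19.9 kcal/mol barrier above the separated molecules, in electronic energy at ωB97X-D/def2-TZVP//B3LYP-D3(BJ)/def2-SVP in the gas phase. The two sides of the step stand at a reaction energy of -67.7 kcal/mol between the separate, relaxed molecules of the two sides, in electronic energy at ωB97X-D/def2-TZVP//B3LYP-D3(BJ)/def2-SVP in the gas phase. In electronic energy in the gas phase, the change from B3LYP-D3(BJ)/def2-SVP to ωB97X-D/def2-TZVP//B3LYP-D3(BJ)/def2-SVP raises the barrier, counted from the separated molecules, by 8.8 kcal/mol.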